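`C[CH:4]1O[CH2:2]1.C[C-:1]=[N+:7]=[CH2:8]`

Start with what has to be made and what has to be broken. C2-C1 forms, C4-C8 forms, and C4-C2 breaks. The two partners are `C[CH:4]1O[CH2:2]1` and `C[C-:1]=[N+:7]=[CH2:8]`, and the product is `C[C:1]1=[N:7][CH2:8][CH:4](C)O[CH2:2]1`.

What do the drawings alone say? The ring partner is a three-membered ring of two carbons and an oxygen, with a methyl group on C4. The bond that breaks is the carbon-carbon bond of that ring, and both carbon-oxygen bonds are kept. The other partner is a chain of three reacting atoms, C1, N7 and C8, drawn with a negative formal charge on C1 and a positive one on N7. C1 bears a methyl group and C8 is a methylene end. In the product, the oxygen bridges C2 and C4, C2 is tied to C1, and C4 is tied to C8, so a six-membered ring results.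

A sceptic wants three things settled. Where on the path does the transition state lie? Do the three bonds change in one go or in separate episodes? How high is the climb?

Two conventions must be fixed to make any number readable. For the bonds, bond orders are Wiberg bond orders in the IAO basis. For the energies, barriers are counted from the complex of the two partners; unless something else is named they are given in electronic energy, in the gas phase, at B3LYP-D3(BJ)/def2-SVP.

What does the molecule look like close to the top, with the ring bond and the two new contacts side by side? In the calculation, 26% into the stretch of the path in which the bonds change, the electronic energy at B3LYP-D3(BJ)/def2-SVP in the gas phase stands at 49.9 kcal/mol above the complex of the two partners; C2-C1 is 2.21 Å long (bond order 0.29), C4-C8 is 2.38 Å long (0.26), C4-C2 is 1.75 Å long (0.68).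

Is that point near the saddle? The computed path answers that the transition state lies at 30% of the stretch of the path in which the bonds change. How is that position to be classed? Judged by how far the bond changes have come, the transition state is early.

Which of the two new bonds has come further there? C2-C1 and C4-C8 are about equally far along at the transition state. And the ring bond against the new bond at C2? C4-C2 and C2-C1 are about equally far along at the transition state.

Is there any pause between the changes over the whole path? According to the bond orders, along the path the bonds change in one stage.

What remains of the three-membered ring on the product side, and how do the two new bonds stand there? Here 76% into the stretch of the path in which the bonds change, the electronic energy at B3LYP-D3(BJ)/def2-SVP in the gas phase stands at 2.1 kcal/mol below the complex of the two partners; C2-C1 is 1.89 Å long (bond order 0.84), C4-C8 is 2.01 Å long (0.83), C4-C2 is 2.18 Å long (0.04).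

The last question is the height. The path's own top corresponds to a barrier in electronic energy above the complex of the two partners at B3LYP-D3(BJ)/def2-SVP in the gas phase that comes to 50.4 kcal/mol. Does a second method on the same geometry give another figure? The check yields a barrier in electronic energy above the complex of the two partners at ωB97M-V/def2-TZVP//B3LYP-D3(BJ)/def2-SVP in the gas phase that comes to 53.2 kcal/mol.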